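On the reacting atoms of `O=[S:9]1(=O)[CH2:1][CH:2]=[CH:7][C@H:4]1C1CCCC1>>O=[S:9]=O.C1CCC(/[CH:4]=[CH:7]/[CH:2]=[CH2:1])C1` sit a cyclopentyl group and a hydrogen at the stereocentre C4, two hydrogens at the methylene carbon C1, and two oxo oxygens at the sulfur S9. The step drawn here, read from left to right, is a cheletropic loss of sulfur dioxide from a 3-sulfolene to a diene. The reactant is a five-membered ring of S9, C1, C2, C7 and C4, with its one carbon-carbon double bond, C2-C7, between the two ring carbons that are not bonded to sulfur. S9 is bonded to C1 and C4, and both of these carbons are saturated. Both bonds to sulfur are lost: C1-S9 breaks and C4-S9 breaks, and the ring opens. S9 leaves with its two oxygens as sulfur dioxide. C1-C2 rises to a double bond, C7-C4 rises to a double bond, and C2-C7 drops to a single bond. The new open-chain diene ends in a methylene carbon, C1, and C4 now bears the cyclopentyl group, a hydrogen and a double bond drawn trans, and is no stereocentre. B3LYP-D3(BJ)/def2-SVP, gas phase, for energies, geometries and harmonic frequencies alike; in this class one molecule passes through the saddle point, and both barriers count from the reactant at its lowest located minimum. The energy that vibrations keep at absolute zero, the zero-point energy, differs between starting point and saddle point: that difference is added to the electronic barrier. This step's barrier: 18.2 kcal/mol in electronic energy, 16.0 kcal/mol with zero-point energy; the correction is -2.2 kcal/mol. The class is counted over 488 steps: their median correction is -2.0 kcal/mol, and four in five of them fall between -2.2 kcal/mol and -1.7 kcal/mol; the step told here lies at the lower end of that range. With 2.0 kcal/mol taken off, the electronic barrier met the barrier with zero-point energy within 0.3 kcal/mol in at least four of five counted steps; the same serves for a further step of the class. 18.2 kcal/mol less 2.0 kcal/mol leaves 16.2 kcal/mol; computed: 16.0 kcal/mol; the gap, 0.2 kcal/mol, lies inside the margin.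

How often such an estimate holds was counted on some computed cases of the class; for further cases it may hold less often.

This step's electronic barrier is better taken from ωB97M-V/def2-TZVP, which on the same geometries gives 30.9 kcal/mol.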